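The question: which bonds change when the amine borane `[BH3-][NH+](CC)CC` meets the carbonyl compound `O=CCF`, in what order, and how high is the barrier between them?

The reaction as drawn is `CC[NH+:1](CC)[BH3-:4].FC[CH:7]=[O:2]>>CC[N:1](CC)[BH2:4].FC[CH2:7][OH:2]`. At the reactant end, N1 carries H1 and two ethyl groups and is bonded to B4. B4 carries three hydrogens, one of them H4. N1 bears a formal positive charge and B4 a formal negative charge. C7 is the carbonyl carbon: it bears one hydrogen and a fluoromethyl group and is doubly bonded to O2.

The step drawn here, read from left to right, is a transfer of two hydrogens from an amine borane to a carbonyl group.

On the right of the arrow stand `[BH2:4][N:1](CC)CC` and the alcohol `[OH:2][CH2:7]CF`. In the first of these, B4 carries two hydrogens and is still bonded to N1, and neither atom bears a formal charge. In the second, the former H4 sits on C7 and the former H1 sits on O2. Reading across the arrow, H4 passes from B4 to C7 and H1 passes from N1 to O2. Two bonds form, H1-O2 and H4-C7, and two break, H1-N1 and B4-H4. C7-O2 drops to a single bond.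

For the numbers that come now, unless something else is named, barriers are counted from the complex of the two partners and given in electronic energy, in the gas phase, at B3LYP-D3(BJ)/def2-SVP. In the same way, the charges are IAO charges and the bond orders are of Wiberg's kind, in the IAO basis.

Look at H4, between B4 and C7, and at H1, between N1 and O2. 26% into the stretch of the path in which the bonds change, the electronic energy at B3LYP-D3(BJ)/def2-SVP in the gas phase stands at 7.7 kcal/mol above the complex of the two partners; H1-O2 is 1.59 Å long (bond order 0.13), H4-C7 is 1.68 Å long (0.19), H1-N1 is 1.05 Å long (0.75), B4-H4 is 1.27 Å long (0.75).

Where does the transition state lie? The transition state is reached at 44% of the stretch of the path in which the bonds change.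

How high is it? The calculation gives a barrier of 9.3 kcal/mol at B3LYP-D3(BJ)/def2-SVP in the gas phase, in electronic energy, above the complex of the two partners. Beside it stands a barrier of 13.2 kcal/mol at ωB97M-V/def2-TZVP//B3LYP-D3(BJ)/def2-SVP in the gas phase, in electronic energy, above the complex of the two partners.

How far have the four bonds come at that point? The four forming and breaking bonds have made 37% of their change in bond order at the transition state, on average: by that measure (under 40% early, over 60% late) it is early; where it lies on the way, in per cent of the stretch, is another measure.

Do H1-O2 and H1-N1, the two bonds at H1, change together or one after the other? Along the path H1-O2 and H1-N1 change together.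

Where on the path do B4-H4 and H4-C7, the two bonds at H4, reach the middle of their change? B4-H4 reaches half of its change at 44% of the stretch of the path in which the bonds change, and H4-C7 reaches half of its change at 45% of that stretch.

Then look at H1-O2 and H4-C7 once more. 74% into the stretch of the path in which the bonds change, the electronic energy at B3LYP-D3(BJ)/def2-SVP in the gas phase stands at 4.9 kcal/mol below the complex of the two partners; H1-O2 is 0.99 Å long (bond order 0.74), H4-C7 is 1.12 Å long (0.83), H1-N1 is 1.68 Å long (0.13), B4-H4 is 1.75 Å long (0.11).

From the point at 74% of that stretch the energy has 11.1 kcal/mol yet to fall to the minimum at the product end of the path. The calculation gives a reaction energy of -16.0 kcal/mol at B3LYP-D3(BJ)/def2-SVP in the gas phase, in electronic energy, between the minima at the two ends of the path.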